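In the reactant `CCCc1ccc(/[C:3]([N:4]=[N+:5]=[N-:2])=[N:6]\C)cc1`, the carbon C3 has three neighbours: a carbon of a benzene ring, the nitrogen N4 and the nitrogen N6. C3 and N6 are joined by a double bond, and N6 bears a methyl group. N4 is the inner end of an azide chain that runs from N4 through N5 to the terminal atom N2, with a formal positive charge on N5 and a formal negative charge on N2. The benzene ring carries a propyl group in the para position to C3. None of the atoms C3, N4, N5, N2 and N6 bears a hydrogen.

Read along its bonds, the reacting part of the molecule is an open chain of five atoms, with N6 at one end and N2 at the other. The reaction `CCCc1ccc(/[C:3]([N:4]=[N+:5]=[N-:2])=[N:6]\C)cc1>>CCCc1ccc(-[c:3]2[n:4][n:5][n:2][n:6]2C)cc1` joins these two ends: the new bond N6-N2 forms and closes the chain into a ring. With the ring drawn in alternating bonds, C3-N4 rises to a double bond, and N6-C3 and N4-N5 drop to single bonds. No bond breaks as drawn, and no atom leaves, so the product is an isomer of the reactant.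

The product `CCCc1ccc(-[c:3]2[n:4][n:5][n:2][n:6]2C)cc1` is a tetrazole: a five-membered ring of one carbon and four nitrogens, with no formal charges. Its ring carbon is C3, which keeps the benzene ring with the propyl group still para to it. The methyl group stays on N6, now a ring nitrogen bonded to C3 and N2. N4 is the ring nitrogen on the other side of C3, bonded to C3 and N5.

A card of this reaction's class is counted over 32 reactions that we have computed ourselves, each with a path that joins its two ends; each is, as drawn, an azide-tetrazole ring closure; all of them start from an N-methylbenzimidoyl azide with a group in the para position. Energies are electronic energies at ωB97M-V/def2-TZVP//B3LYP-D3(BJ)/def2-SVP in the gas phase; a barrier counts from the minimum at the reactant end of the path. The card's median barrier is 13.8 kcal/mol, and eight of ten of its barriers lie between 13.7 kcal/mol and 13.9 kcal/mol. As an estimate for a member left out, the median of the others has a mean absolute error of 0.1 kcal/mol; for 100% of the members it lies within two kcal/mol. Made without this reaction, the estimate is 13.8 kcal/mol. Computed for this reaction itself, the barrier is 13.8 kcal/mol. That lies at the lower edge of the span of the card's middle eight tenths. The estimate came out exactly right, to the tenth; the card's mean error is 0.1 kcal/mol. At the saddle point, N6-N2 measures 2.19 Å to 2.20 Å in eight of ten of the card's reactions, 2.20 Å by the card's estimate and 2.20 Å in the calculation. Judged by how far the bond changes have come, the transition state is early.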